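How far have the two new bonds come at the transition state of this step, and how high is its barrier?

The step as drawn is `Br[C:7]#[N+:6][O-:2].C1C[CH:9]=[C:5](C2OCCO2)C1>>Br[C:7]1=[N:6][O:2][C@@:5]2(C3OCCO3)CCC[C@@H:9]12`. The step drawn here, read from left to right, is a 1,3-dipolar cycloaddition of a nitrile oxide to an alkene. Partner A is `[O-:2][N+:6]#[C:7]Br`, which bears O2, N6 and C7, and partner B is `[CH:9]1=[C:5](C2OCCO2)CCC1`, which bears C5 and C9.

Two bonds form, C7-C9 and O2-C5. They close a ring of five atoms: O2, N6, C7, C9 and C5. C9-C5 drops to a single bond, and the triple bond between C7 and N6 becomes a double bond. Bromine stays on C7. C5 carries a side ring with two oxygen atoms, and C9 carries a hydrogen atom. C5 and C9 also belong to a carbocycle of five atoms, so the new ring is fused to it along C9-C5. What is open is how far each new bond has come at the saddle point, and which partner gives up electrons on the way there.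

In the calculation, the reacting atoms at the saddle point form a ring of five atoms, with 2.30 Å for C7-C9 and 2.47 Å for O2-C5 at the transition state. The finished ring has C7-C9 at 1.50 Å at the product end of the path and O2-C5 at 1.46 Å.

For the progress of each bond, bond orders are Wiberg bond orders in the IAO basis and charges are IAO charges, at B3LYP-D3(BJ)/def2-SVP. C7-C9 has made 23% of its change in bond order at the transition state, and O2-C5 has made 17% of its change in bond order. On average the two forming bonds stand at 20% of their change in bond order. Among the bonds already present in the partners, the saddle point has C7-N6 with a bond order of 2.10, C9-C5 with a bond order of 1.63 and O2-N6 with a bond order of 1.41. The path runs in one stage, and this is an early transition state.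

Which partner gives electrons? Partner B has given up 0.07 e of charge at the transition state, and partner A has taken up 0.07 e of charge at the transition state.

What does it cost to bend each partner into shape? For the energies, unless the sentence names something else, read every energy as electronic energy at ωB97M-V/def2-TZVP on geometries from B3LYP-D3(BJ)/def2-SVP in the gas phase and every barrier as measured from the complex of the two partners. The electronic distortion energy of partner A at B3LYP-D3(BJ)/def2-SVP in the gas phase, 13.5 kcal/mol, is larger than that of partner B, 3.4 kcal/mol. Against this distortion stands an electronic interaction energy of -14.4 kcal/mol between the two distorted partners at the transition state at B3LYP-D3(BJ)/def2-SVP in the gas phase.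

How high is the step, then? The calculation gives a barrier of 12.7 kcal/mol at ωB97M-V/def2-TZVP//B3LYP-D3(BJ)/def2-SVP in the gas phase, in electronic energy, above the complex of the two partners.

Where does it end? The step closes with a reaction energy of -59.8 kcal/mol at ωB97M-V/def2-TZVP//B3LYP-D3(BJ)/def2-SVP in the gas phase, in electronic energy, between the minima at the two ends of the path.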